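Which orientation of the addition of `[N-:6]=[N+:2]=[O:5]` to the double bond of `CC(C)(C)O/[CH:7]=[CH:1]/C` has the lower barrier, and what distinguishes the two transition states?

In the alkene, C7 carries the tert-butoxy group and C1 carries a methyl group, and each of these two carbons also bears one hydrogen. The other molecule is a chain of three atoms with N2 in the middle, N6 at one end and O5 at the other. N6 has a formal negative charge and N2 a formal positive one.

Two pairings are open. On the path with the tert-butoxy-bearing carbon at oxygen, O5-C7 and N6-C1 form: `[N-:6]=[N+:2]=[O:5].CC(C)(C)O/[CH:7]=[CH:1]/C>>CC(C)(C)O[C@@H:7]1[O:5][N:2]=[N:6][C@H:1]1C`. This path ends in `C[C@@H:1]1[N:6]=[N:2][O:5][C@H:7]1OC(C)(C)C`. In that product C7 carries both the tert-butoxy oxygen and O5, and C1 carries the methyl group and N6. On the path with the tert-butoxy-bearing carbon at nitrogen, O5-C1 and N6-C7 form: `[N-:6]=[N+:2]=[O:5].CC(C)(C)O/[CH:7]=[CH:1]/C>>CC(C)(C)O[C@H:7]1[N:6]=[N:2][O:5][C@@H:1]1C`. This path ends in `C[C@H:1]1[O:5][N:2]=[N:6][C@@H:7]1OC(C)(C)C`, where C7 carries the tert-butoxy oxygen and N6, and C1 carries the methyl group and O5. Each product is a ring of five atoms. On either path C7-C1 drops to a single bond, and O5-N2 drops to a single bond.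

The forecaster reasoned that the chain would be an electron-poor dipole with a low-lying empty orbital and that the alkene would be electron-rich. It reasoned that the tert-butoxy group and the methyl group would make C1 the nucleophilic carbon. The forecaster thought that C7 could tolerate positive character through its oxygen. It judged that the empty orbital would be concentrated on N6. The forecaster expected that joining C1 to N6 and O5 to C7 would be the matched pairing. The forecaster also thought that two oxygens on C7 would be stabilizing. The forecaster argued that joining N6 to C7 and O5 to C1 would be a mismatch that should raise the barrier. The forecaster expected that the path with the tert-butoxy-bearing carbon at oxygen would have the lower barrier, and it guessed a size for the gap.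

Here the level is ωB97M-V/def2-TZVP//B3LYP-D3(BJ)/def2-SVP in the gas phase, energies are told in electronic energy and a barrier is measured from the separated molecules, save where something else is named. The blind forecast that the tert-butoxy-bearing carbon at oxygen path would have the lower barrier holds: the barrier in electronic energy above the separated molecules at ωB97M-V/def2-TZVP//B3LYP-D3(BJ)/def2-SVP in the gas phase on the tert-butoxy-bearing carbon at oxygen path, 25.1 kcal/mol, is lower than that on the tert-butoxy-bearing carbon at nitrogen path, 29.6 kcal/mol. On the size of the gap, the blind forecast of 4.0 kcal/mol for the gap by which the tert-butoxy-bearing carbon at oxygen path would lie below the other, both barriers taken in electronic energy above the separated molecules at ωB97M-V/def2-TZVP//B3LYP-D3(BJ)/def2-SVP in the gas phase, came out 0.5 kcal/mol too small, which counts as a hit.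

In the calculation, the barrier in electronic energy above the separated molecules at ωB97M-V/def2-TZVP//B3LYP-D3(BJ)/def2-SVP in the gas phase of the tert-butoxy-bearing carbon at nitrogen path lies 4.5 kcal/mol above that of the tert-butoxy-bearing carbon at oxygen path. The tert-butoxy-bearing carbon at oxygen path is favoured over the tert-butoxy-bearing carbon at nitrogen path, of the paths computed. The barrier in electronic energy above the separated molecules at B3LYP-D3(BJ)/def2-SVP in the gas phase on the tert-butoxy-bearing carbon at oxygen path, 18.8 kcal/mol, is lower than that on the tert-butoxy-bearing carbon at nitrogen path, 24.0 kcal/mol. For the two sides of each reaction, the reaction energy in electronic energy between the separate, relaxed molecules of the two sides at ωB97M-V/def2-TZVP//B3LYP-D3(BJ)/def2-SVP in the gas phase on the tert-butoxy-bearing carbon at nitrogen path, -14.0 kcal/mol, is higher than that on the tert-butoxy-bearing carbon at oxygen path, -18.6 kcal/mol.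

What distinguishes the two transition states? At each of them the reacting atoms form a ring of five atoms. Charges are IAO charges and bond orders are Wiberg bond orders in the IAO basis, at B3LYP-D3(BJ)/def2-SVP. The transition state is early in both paths. For the forming bonds, the mean share of their change in bond order that the two forming bonds have made at the transition state of the tert-butoxy-bearing carbon at oxygen path, 35%, and that at the transition state of the tert-butoxy-bearing carbon at nitrogen path, 40%, are about the same. In the balance between the two bonds, the synchronicity at the transition state of the tert-butoxy-bearing carbon at nitrogen path, 0.94, is larger than that at the transition state of the tert-butoxy-bearing carbon at oxygen path, 0.71. At the transition state of the tert-butoxy-bearing carbon at oxygen path, N6-C1 is further along than O5-C7.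

Now the two ends of the chain. At N6, the charge on N6 at the transition state of the tert-butoxy-bearing carbon at oxygen path, -0.18 e, is more positive than that at the transition state of the tert-butoxy-bearing carbon at nitrogen path, -0.22 e. At O5, the charge on O5 at the transition state of the tert-butoxy-bearing carbon at nitrogen path, -0.30 e, is more positive than that at the transition state of the tert-butoxy-bearing carbon at oxygen path, -0.36 e.

Does the charge on O5 at the transition state go along with the barrier?

In this pair the lower barrier in electronic energy above the separated molecules at ωB97M-V/def2-TZVP//B3LYP-D3(BJ)/def2-SVP in the gas phase goes with the more negative charge on O5 at the transition state.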